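What do we mean by "the barrier" of this step?

Start with the drawing: `COC(=O)[CH2:9][C:1]1([S@@:3](C)=[O:6])CCCC1>>COC(=O)[CH:9]=[C:1]1CCCC1.C[S:3][OH:6]`. C1 is a ring carbon of a cyclopentane, and it also bears S3, which carries a methyl group and O6. C9 stands next to C1 and carries H9 and the methyl ester group. Two bonds break, H9-C9 and C1-S3, and one forms, H9-O6. C9-C1 rises to a double bond, and S3-O6 drops to a single bond. The products are `COC(=O)C=C1CCCC1` and `CSO`.

The step drawn here, read from left to right, is a sulfoxide syn elimination.

From these structures one would expect H9 to be acidic, since it stands alpha to the ester carbonyl. The forecaster reasoned that negative character at C9 would spread into the ester and ease the barrier. The forecaster judged the trade of bonds to be close to balanced in electronic energy. The forecaster reasoned that the new double bond would gain from conjugation with the ester, but that the weak sulfur product would tip the reaction uphill.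

Let us put energies on the step, one kind at a time. Here the level is ωB97M-V/def2-TZVP//B3LYP-D3(BJ)/def2-SVP in the gas phase, energies are told in electronic energy and a barrier is measured from the reactant at its lowest located minimum, save where something else is named. The calculation gives a barrier that comes to 29.7 kcal/mol above the reactant at its lowest located minimum, in electronic energy at ωB97M-V/def2-TZVP//B3LYP-D3(BJ)/def2-SVP in the gas phase. The blind forecast of 26.0 kcal/mol for the barrier in electronic energy above the reactant at its lowest located minimum at ωB97M-V/def2-TZVP//B3LYP-D3(BJ)/def2-SVP in the gas phase turned out 3.7 kcal/mol too low.

That bare electronic energy is only the first way to quote the same saddle point. Zero-point energy comes in next, with a barrier that comes to 25.4 kcal/mol above the reactant at its lowest located minimum, in electronic energy with zero-point energy at ωB97M-V/def2-TZVP//B3LYP-D3(BJ)/def2-SVP in the gas phase.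

The enthalpy of activation is the heat content of the saddle point minus that of the reactant, with vibrational and thermal energy counted in. For this kind of energy, the step shows a barrier that comes to 25.6 kcal/mol above the reactant at its lowest located minimum, in enthalpy at ωB97M-V/def2-TZVP//B3LYP-D3(BJ)/def2-SVP in the gas phase.

Free energy is the next kind to take up, and going from electronic energy to free energy (harmonic, 1 atm) at B3LYP-D3(BJ)/def2-SVP in the gas phase lowers the barrier, counted from the reactant at its lowest located minimum, by 4.9 kcal/mol. On the level of the text, the harmonic treatment yields a barrier that comes to 24.8 kcal/mol above the reactant at its lowest located minimum, in free energy (harmonic, 1 atm) at ωB97M-V/def2-TZVP//B3LYP-D3(BJ)/def2-SVP in the gas phase. Handling the low modes after Grimme brings a barrier that comes to 24.9 kcal/mol above the reactant at its lowest located minimum, in free energy (low modes after Grimme, 1 atm) at ωB97M-V/def2-TZVP//B3LYP-D3(BJ)/def2-SVP in the gas phase. A change of standard state then brings a barrier that comes to 24.9 kcal/mol above the reactant at its lowest located minimum, in free energy (low modes after Grimme, 1 M) at ωB97M-V/def2-TZVP//B3LYP-D3(BJ)/def2-SVP in the gas phase.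

Now to where the step leads. The path closes with a reaction energy of 7.4 kcal/mol between the minima at the two ends of the path, in electronic energy at ωB97M-V/def2-TZVP//B3LYP-D3(BJ)/def2-SVP in the gas phase. The same two minima also carry a reaction energy of -1.3 kcal/mol between the minima at the two ends of the path, in electronic energy at B3LYP-D3(BJ)/def2-SVP in the gas phase. The products, once apart, show a reaction energy of 14.5 kcal/mol between the separate, relaxed molecules of the two sides, in electronic energy at ωB97M-V/def2-TZVP//B3LYP-D3(BJ)/def2-SVP in the gas phase. The blind forecast of 5.0 kcal/mol for the reaction energy in electronic energy between the separate, relaxed molecules of the two sides at ωB97M-V/def2-TZVP//B3LYP-D3(BJ)/def2-SVP in the gas phase turned out 9.5 kcal/mol too low.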